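Across `C[B:6](C)[C@H:8]1[CH:3]=[CH:4][CH:5]=[C:9]1c1ccc(Br)cc1>>C[B:6](C)[C@@H:3]1[CH:8]=[C:9](c2ccc(Br)cc2)[CH:5]=[CH:4]1` the bond B6-C3 has to be made and the bond B6-C8 has to be broken. As drawn, from left to right, this step is a [1,5]-sigmatropic shift of a boryl group around a cyclopentadiene ring. Reactant and product hold the same atoms, and both are neutral as drawn. The reactant is built on a ring of five carbon atoms, C8, C3, C4, C5 and C9 in turn. C8 is the one saturated ring carbon. It carries a hydrogen atom and the dimethylboryl group, whose boron atom B6 has three neighbours: two methyl carbons and C8. C3-C4 and C5-C9 are the two ring double bonds, and C4-C5 is the single bond that joins them. C3, C4 and C5 each carry one hydrogen atom. C9 carries a phenyl ring with a bromine atom in the para position. C8 has two ring neighbours: C3, which bears hydrogen, and C9, which bears the aryl group. The boron atom ends up on C3. The double bonds of the ring change places in the same step: C8-C9 rises to a double bond, C4-C5 rises to a double bond, C3-C4 drops to a single bond and C5-C9 drops to a single bond. In the product C3 is the saturated ring carbon, bearing hydrogen and the dimethylboryl group, and C8 is an alkene carbon bearing hydrogen. The aryl group stands on C9, now one ring atom removed from the boron-bearing carbon, with C8 between them. The geometries come from B3LYP-D3(BJ)/def2-SVP; the barriers, electronic energies in the gas phase, count from the reactant at its lowest located minimum. From B3LYP-D3(BJ)/def2-SVP to B3LYP-D3(BJ)/def2-TZVP this step's barrier goes from 4.8 kcal/mol to 5.5 kcal/mol: by +0.7 kcal/mol. That move has a median of +0.7 kcal/mol in its class (44 steps computed alike) and runs from +0.3 kcal/mol to +0.8 kcal/mol in eight of ten: this step lies inside that span. Add the class's median to a barrier at B3LYP-D3(BJ)/def2-SVP: in eight of ten or more of these steps the sum lay within 0.4 kcal/mol of the barrier at B3LYP-D3(BJ)/def2-TZVP; on a next step of the class allow for as much. For this step too the sum came within the allowance: 5.5 kcal/mol, 0.0 kcal/mol from its barrier at B3LYP-D3(BJ)/def2-TZVP; with nothing added the two barriers lie 0.7 kcal/mol apart; this step is one of the 44 steps counted.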